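`Cc1cn([CH3:2])[n:1][cH:5]1`

N1-H2 has to be made and C2-H2 has to be broken: `Cc1cn([CH3:2])[n:1][cH:5]1>>Cc1c[n+]([CH2-:2])[nH:1][cH:5]1`. A hydrogen-nitrogen bond forms and a carbon-hydrogen bond breaks: this pattern the step shares with the other members of its class, steps that start from one molecule, all from two public data sets, all recomputed at one level. Membership goes by the changing bonds and by which of them share an atom, not by what else the molecule bears; the largest member has 9 non-hydrogen atoms.

The step turns one molecule into its isomer: no partner comes in and nothing leaves. The reactant is a dimethylpyrazole, a neutral five-membered ring of two adjacent nitrogens and three carbons, drawn aromatic. One methyl group stands on a ring carbon, and that carbon lies between two ring carbons that each bear one hydrogen. The other methyl group stands on a ring nitrogen; its carbon is C2, and H2 is one of the three hydrogens on C2. N1 is the second ring nitrogen, bearing no hydrogen and no substituent in the reactant. Its two ring neighbours are the methylated nitrogen and C5, a ring carbon with one hydrogen. C2 and N1 share no bond: the methylated nitrogen stands between them, so H2 ends up on an atom two bonds from C2. In the product N1 carries the former H2 as a new ring nitrogen with a hydrogen on it. C2 is a methylene end with two hydrogens and a formal negative charge, and the ring nitrogen bonded to C2 has a formal positive charge.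

The two barriers told here count from the minimum at the reactant end of the path; in this class one molecule passes through the saddle point; all at B3LYP-D3(BJ)/def2-SVP, geometries and harmonic frequencies too, as an ideal gas at 298.15 K and 1 atm. The Gibbs free energy of activation is the electronic barrier plus the changes in zero-point energy and thermal enthalpy, plus the entropy term, which is minus the temperature times the change in entropy. This step's barrier goes from 69.3 kcal/mol in electronic energy to 66.4 kcal/mol in free energy: by -2.9 kcal/mol. Among 197 steps of this class the correction runs from -4.4 kcal/mol to -3.0 kcal/mol in four cases of five, with -3.7 kcal/mol as its median; the step told here lies over that range. The rule to carry over: electronic barrier less 3.7 kcal/mol gives the barrier in free energy, within 0.7 kcal/mol for at least four in five counted steps. 69.3 kcal/mol less 3.7 kcal/mol leaves 65.6 kcal/mol; computed: 66.4 kcal/mol; the gap, 0.8 kcal/mol, lies outside the margin.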